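The forecaster could see the structures, the bonds that change, the level, the medium and what was asked. It could see no number of the calculation.

The step as drawn is `c1(c([c:4]([cH:1][c:7]2[C@H]3C=C[C@](OC)(N(N3C(OC)=O)C(=O)OC)C(c12)=O)OC)OC)OCC.[CH3:5]>>O(C(=O)N1N(C(=O)OC)[C@H]2[C:7]3=C(C(=O)[C@@]1(C=C2)OC)C(OCC)=C([C:4]([C@H:1]3[CH3:5])OC)OC)C`.

In kind, the step is an attack of a small carbon radical at a ring carbon of a six-membered aromatic ring.

Which atoms are involved? The substrate carries a six-membered aromatic ring with one ethoxy group and two methoxy groups on it. C1 bears the one ring hydrogen. C4 bears a methoxy group, and C7 is a ring-fusion carbon. The methyl radical is C5. One bond forms, C1-C5, and none breaks.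

What should the barrier be? The forecaster reasoned that a small, reactive, nearly neutral radical should face a low electronic barrier, close to that for addition to plain benzene. It judged that the new sigma bond would largely offset what the ring would give up. It thought the methyl radical would gain little from the alkoxy groups by a polar effect. The ketone and the alkoxy group on C4 should give slight help, and the neighbours of C1 should give slight hindrance. The forecaster concluded that these effects would nearly cancel. Joining two species into one should then add a large entropy penalty to the free energy.

How long should the forming bond be? The forecaster expected an early transition state. It reasoned that the forming bond should be long there.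

Now the energies. For these, the zero is the separated molecules, in gas-phase free energy (low modes treated after Grimme, 1 atm and 298 K). The neural network potential OrbMol v2 provided both energies and geometries.

How high is the climb? It comes out as a barrier of 19.2 kcal/mol. The blind forecast of 17.0 kcal/mol for the barrier came out 2.2 kcal/mol too low. A single initial conformer lies behind the barrier.

What lies between the two sides? This step has a reaction energy that comes to -2.5 kcal/mol between the separated, relaxed molecules of the two sides.

What happens to the ring bonds on either side of C1? The substrate has C4-C1 of length 1.39 Å at the reactant end and C1-C7 at 1.39 Å at the reactant end. The saddle point shows C4-C1 at 1.41 Å at the saddle and C1-C7 at 1.41 Å at the saddle point. The adduct carries a C4-C1 length of 1.49 Å in the path's last minimum and C1-C7 at 1.50 Å at the path's product end.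

How long is the new bond? The adduct has a C1-C5 length of 1.55 Å at the end of the path. The saddle point shows C1-C5 measuring 2.15 Å in the transition state. The forecast of 2.30 Å for C1-C5 turned out 0.15 Å too long. The potential was trained to match ωB97M-V/def2-TZVPD. A correction fitted to DFT on steps of this kind raised the energy of the separated reactants by four tenths of a kcal/mol.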